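Notes for later, starting at the reactant end with the two partners as drawn: the nitrile sulfide `Fc1ccc(C#[N+][S-])cc1` and the alkyne `CC#CBr`. The whole step, with labels on the reacting atoms, is `Fc1ccc([C:8]#[N+:7][S-:5])cc1.C[C:6]#[C:2]Br>>C[c:6]1[c:8](-c2ccc(F)cc2)[n:7][s:5][c:2]1Br`. As drawn, from left to right, this step is a 1,3-dipolar cycloaddition of a nitrile sulfide to an alkyne.

Read the nitrile sulfide along its chain. C8 carries the fluorophenyl ring and is joined to N7 by a triple bond. N7 carries a formal plus charge, and S5 at the far end carries a formal minus charge. Now read the alkyne the same way. C6 carries the methyl group, C2 carries the bromine, and the two are joined by a triple bond.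

On the product side the drawing has a five-membered ring of three carbons, one nitrogen and one sulfur, with the methyl group, the bromine and the fluorophenyl ring each on a ring carbon. Matching labels across the arrow, C8 links to C6 and S5 links to C2, so C8-C6 forms and S5-C2 forms: two new bonds. That puts the bromine-bearing C2 next to S5 and the methyl-bearing C6 next to C8, with N7 between C8 and S5. C8-N7 and C6-C2 are drawn as triple bonds in the partners and as ring bonds in the product.

Now the path itself. Barriers are counted from the complex of the two partners; unless something else is named they are given in electronic energy, in the gas phase, at B3LYP-D3(BJ)/def2-SVP. Bond orders are Wiberg bond orders in the IAO basis and charges are IAO charges. The atoms to watch are C8 and C6, and S5 and C2. In the calculation, at 3% of the stretch of the path in which the bonds change the electronic energy at B3LYP-D3(BJ)/def2-SVP in the gas phase is 13.9 kcal/mol above the complex of the two partners, with C8-C6 at 2.71 Å (bond order 0.05), S5-C2 at 2.85 Å (0.08).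

Where does the transition state lie? The transition state comes at 25% of the stretch of the path in which the bonds change. The calculation gives it a 17.9 kcal/mol barrier in electronic energy above the complex of the two partners at B3LYP-D3(BJ)/def2-SVP in the gas phase, and beside that stands a 19.6 kcal/mol barrier in electronic energy above the complex of the two partners at ωB97M-V/def2-TZVP//B3LYP-D3(BJ)/def2-SVP in the gas phase.

How far have the bond changes come at that saddle point? Judged by how far the bond changes have come, the transition state is early.

Do C8-C6 and S5-C2 change together or one after the other? Along the path the bonds change in one stage. S5-C2 and C8-C6 are about equally far along at the transition state. C8-C6 reaches half of its change at 52% of the stretch of the path in which the bonds change, and S5-C2 reaches half of its change at 50% of that stretch.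

Then C8-C6 and S5-C2 once more: at 75% of the stretch of the path in which the bonds change the electronic energy at B3LYP-D3(BJ)/def2-SVP in the gas phase is 26.9 kcal/mol below the complex of the two partners, with C8-C6 at 1.69 Å (bond order 0.94), S5-C2 at 2.16 Å (0.87). At 75% of that stretch the path is not yet at its end: the energy there lies 46.2 kcal/mol above the minimum at the product end of the path. The step comes out with a reaction energy of -73.1 kcal/mol in electronic energy between the minima at the two ends of the path at B3LYP-D3(BJ)/def2-SVP in the gas phase. With the geometries unchanged, a better level, ωB97M-V/def2-TZVP, gives this step a reaction energy of -82.5 kcal/mol.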